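Start with what hangs on the reacting atoms in `C/[N:6]=[N+:5](\C)[N-:1]C(=O)CC#N.Br[C:7]#[CH:3]>>C[N:6]1[N:5](C)[N:1](C(=O)CC#N)[C:7](Br)=[CH:3]1`. N1 carries an acyl group with a cyano group at its far end, N5 and N6 each carry a methyl, C7 carries the bromine and C3 a hydrogen. As drawn, from left to right, this step is a 1,3-dipolar cycloaddition of an azimine to an alkyne. Two new bonds form, N6-C3 and N1-C7. The product is a ring of five atoms, three nitrogens and two carbons, with every nitrogen substituted and a bromine on the ring.

Before any numbers, consider how a chemist reading only these drawings might reason. The forecaster reasoned that the acyl group would spread the charge on N1 only partly. It thought that N1 should stay a strong nucleophilic end. The forecaster expected the alkyne to be a ready partner with a low-lying empty orbital. It judged that bending the alkyne and twisting the dipole should be the main cost of the climb. For the overall energy, the forecaster argued that two pi bonds would be traded for two new nitrogen-carbon single bonds. It reasoned that the charge separation of the dipole should be quenched too. It also thought that lone pairs on three neighbouring nitrogens should hold back some of the gain.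

Now for the calculation, where energies are given in electronic energy at ωB97M-V/def2-TZVP//B3LYP-D3(BJ)/def2-SVP in the gas phase, unless something else is named, and a barrier is counted from the separated molecules. The saddle point of this step lies at a 13.0 kcal/mol barrier in electronic energy above the separated molecules at ωB97M-V/def2-TZVP//B3LYP-D3(BJ)/def2-SVP in the gas phase. The blind forecast of 12.0 kcal/mol for the barrier in electronic energy above the separated molecules at ωB97M-V/def2-TZVP//B3LYP-D3(BJ)/def2-SVP in the gas phase came out 1.0 kcal/mol too low, which counts as a hit.

That figure is the bare electronic energy, and a working chemist may want another kind. Add the zero-point energy and the step has a 13.7 kcal/mol barrier in electronic energy with zero-point energy above the separated molecules at ωB97M-V/def2-TZVP//B3LYP-D3(BJ)/def2-SVP in the gas phase. The enthalpy of activation is the heat content of the saddle point minus that of the starting materials, with thermal energy and pressure-volume work included. For this step the enthalpy figure is a 13.2 kcal/mol barrier in enthalpy above the separated molecules at ωB97M-V/def2-TZVP//B3LYP-D3(BJ)/def2-SVP in the gas phase. Free energy comes next, and here the step has a 24.9 kcal/mol barrier in free energy (harmonic, 1 atm) above the separated molecules at ωB97M-V/def2-TZVP//B3LYP-D3(BJ)/def2-SVP in the gas phase. A different treatment of the low modes gives a 25.6 kcal/mol barrier in free energy (low modes after Grimme, 1 atm) above the separated molecules at ωB97M-V/def2-TZVP//B3LYP-D3(BJ)/def2-SVP in the gas phase. Changing the standard state from the harmonic figure gives a 23.0 kcal/mol barrier in free energy (harmonic, 1 M) above the separated molecules at ωB97M-V/def2-TZVP//B3LYP-D3(BJ)/def2-SVP in the gas phase. With both changes made, the step has a 23.7 kcal/mol barrier in free energy (low modes after Grimme, 1 M) above the separated molecules at ωB97M-V/def2-TZVP//B3LYP-D3(BJ)/def2-SVP in the gas phase.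

Every one of these figures starts from the two molecules far apart. The partners can also settle into a complex first, and that minimum is a starting point of its own. Counting from there, the step has a 16.8 kcal/mol barrier in electronic energy above the complex of the two partners at ωB97M-V/def2-TZVP//B3LYP-D3(BJ)/def2-SVP in the gas phase. The free energy with the low-mode treatment, on the same footing, comes to an 18.8 kcal/mol barrier in free energy (low modes after Grimme, 1 atm) above the complex of the two partners at ωB97M-V/def2-TZVP//B3LYP-D3(BJ)/def2-SVP in the gas phase.

That leaves the product. The two sides show a -62.1 kcal/mol reaction energy in electronic energy between the separate, relaxed molecules of the two sides at ωB97M-V/def2-TZVP//B3LYP-D3(BJ)/def2-SVP in the gas phase. The blind forecast of -52.0 kcal/mol for the reaction energy in electronic energy between the separate, relaxed molecules of the two sides at ωB97M-V/def2-TZVP//B3LYP-D3(BJ)/def2-SVP in the gas phase came out 10.1 kcal/mol too high. The path shows a -53.4 kcal/mol reaction energy in electronic energy between the minima at the two ends of the path at ωB97M-V/def2-TZVP//B3LYP-D3(BJ)/def2-SVP in the gas phase. The geometry method gives a -53.6 kcal/mol reaction energy in electronic energy between the minima at the two ends of the path at B3LYP-D3(BJ)/def2-SVP in the gas phase.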